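`C[C:4]#[CH:7].COC(=O)C[S:8][OH:5]>>COC(=O)C[S@:8](/[CH:7]=[CH:4]/C)=[O:5]`

`C[C:4]#[CH:7].C1CCC([S:8][OH:5])C1>>C/[CH:4]=[CH:7]/[S@:8](C1CCCC1)=[O:5]`

Taken from left to right as drawn, the one reaction is a syn addition of a sulfenic acid to an alkyne over five centres, giving the vinyl sulfoxide and so is the other.

Same in both reactions: the left-hand side pairs one alkyne, with a methyl group on C4 and a hydrogen on C7, with a sulfenic acid, in which S8 carries the hydroxyl group O5-H5. The right-hand side is a single molecule, a vinyl sulfoxide. The bond changes read alike for the (methoxycarbonyl)methyl member and the cyclopentyl member. Two bonds form: C4-H5, which puts the acid's hydrogen on the alkyne carbon bearing the methyl group, and C7-S8, which joins the terminal alkyne carbon to sulfur. One bond breaks: O5-H5. C4-C7 is drawn triple on the left and double on the right, and the sulfur-oxygen link is drawn single on the left and double on the right.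

The one changed group is the substituent on S8. In the (methoxycarbonyl)methyl member it is a methylene carbon bearing the ester group. In the cyclopentyl member it is a saturated carbocycle, attached through one ring carbon. That ring has five carbons. On both sides of each reaction this group stands directly on S8, an atom whose bonds change. The ester's own atoms lie further off, past the methylene carbon.

The level B3LYP-D3(BJ)/def2-SVP and the gas phase are common to the four reaction energies; two reaction energies within 1.0 kcal/mol of each other are too close to call; otherwise the more negative one is named as the lower; structures are not part of the comparison: reactants and products are those of B3LYP-D3(BJ)/def2-SVP, and so are the harmonic frequencies; for both members the reaction energy is taken between the separate, relaxed molecules of the two sides, right-hand side less left-hand side; in the free energies the temperature is 298.15 K and each molecule is an ideal gas at 1 atm; both reactions join two molecules into one; the entropy lost with the free motion of two molecules enters only the free energy, with a plus sign.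

In electronic energy, -22.7 kcal/mol is computed as the reaction energy of the (methoxycarbonyl)methyl member, -27.7 kcal/mol as that of the cyclopentyl member, so that the cyclopentyl member lies 5.0 kcal/mol lower.

Taken in free energy, the reaction energy is -8.8 kcal/mol in the (methoxycarbonyl)methyl member's case and -13.2 kcal/mol in the cyclopentyl member's: the cyclopentyl member is lower in reaction energy by 4.4 kcal/mol.

Subtracting the (methoxycarbonyl)methyl member's reaction energy from the cyclopentyl member's gives the energy of a formal exchange: the cyclopentyl member's reaction forwards, the (methoxycarbonyl)methyl member's backwards.

The step from electronic energy to free energy changes the reaction energy of the (methoxycarbonyl)methyl member by +13.9 kcal/mol and that of the cyclopentyl member by +14.5 kcal/mol; the difference reads -5.0 kcal/mol in electronic energy and -4.4 kcal/mol in free energy and so changes by 0.6 kcal/mol.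

For 217 pairs from 172 reactions of the class, one reaction energy shifts by 14.9 kcal/mol and a pair's difference by 0.4 kcal/mol (median sizes); in eight pairs out of ten the difference changes by 0.8 kcal/mol at most; a lower member can be named in electronic energy in 144 pairs: in free energy the same member is lower in 135, the other in none, and the call is too close in 9; that count includes this pair.

For one more pair from the class, carry the difference in electronic energy over unchanged; eight times out of ten the difference in free energy lies within 0.8 kcal/mol of that; of the 144 ranked pairs the ranking survives in 135; one reaction energy alone shifts by 14.9 kcal/mol in the median, at least double the 0.4 kcal/mol of a difference; agreement between the two settings is counted; the accuracy of the harmonic treatment is a separate matter.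

This pair: a change of 0.6 kcal/mol in the difference, within the 0.8 kcal/mol that covers eight pairs in ten; the cyclopentyl member stays the lower member, in electronic energy and in free energy.

How often such an estimate holds was counted on some computed cases of the class; for further cases it may hold less often.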